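`c1ccc([C:6]2=[CH:4][C:9](=[O:1])[C:5](=[O:2])[O:8]2)c(C2OCCO2)c1>>c1ccc([C:6]([CH:4]=[C:9]=[O:1])=[O:8])c(C2OCCO2)c1.[C-:5]#[O+:2]`

`Fc1cc(F)cc(-c2ccccc2[C:6]2=[CH:4][C:9](=[O:1])[C:5](=[O:2])[O:8]2)c1>>Fc1cc(F)cc(-c2ccccc2[C:6]([CH:4]=[C:9]=[O:1])=[O:8])c1.[C-:5]#[O+:2]`

As drawn, from left to right, either reaction is a loss of carbon monoxide from a furan-2,3-dione to an alpha-oxoketene.

Single change between the two structures: one group on the benzene ring. The 1,3-dioxolan-2-yl member carries there a saturated five-membered ring of three carbons and two oxygens, bound through the carbon between the two oxygens. The 3,5-difluorophenyl member carries a second benzene ring instead, with both fluorines meta to the link between the rings. Everything else in the two reactants is alike, so one walk round the dione ring does for both.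

O8 is bound to C5, which bears the carbonyl oxygen O2. C5 is bound to C9, which bears the carbonyl oxygen O1. C9 is bound to C4, the ring's one carbon with a hydrogen, and C4 is double-bonded to C6. C6 is bound to O8 and bears the benzene ring. The changed group stands on the benzene carbon next to the one bearing C6, with two ring carbons between it and C6: it is on no reacting atom and next to none.

Two bonds break in both reactions, O8-C5 and C5-C9, and none forms. C5 leaves with O2 as carbon monoxide, C5-O2 rising to a triple bond. In what stays behind, O8-C6 rises to a double bond, C9-C4 rises to a double bond and C4-C6 drops to a single bond. The second product is an open chain: C6 is now a ketone carbon bearing O8 and the benzene ring, joined through C4 to the ketene carbon C9 with its O1. The changed group comes through intact.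

No lower barrier is named where the two lie within 1.0 kcal/mol; the barriers are told in electronic energy, in the gas phase; each structure is the one optimised at B3LYP-D3(BJ)/def2-SVP, whatever the level of its energy; the two barriers have one kind of zero: the reactant at its lowest located minimum.

At B3LYP-D3(BJ)/def2-SVP, the 1,3-dioxolan-2-yl member has a barrier of 29.9 kcal/mol and the 3,5-difluorophenyl member one of 28.7 kcal/mol; between the two lies a gap of 1.2 kcal/mol, the 3,5-difluorophenyl member being the lower.

The 1,3-dioxolan-2-yl member comes to a barrier of 26.2 kcal/mol at B3LYP-D3(BJ)/def2-TZVP, the 3,5-difluorophenyl member to one of 25.2 kcal/mol: the two lie 1.0 kcal/mol apart, too close to call.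

Between B3LYP-D3(BJ)/def2-SVP and B3LYP-D3(BJ)/def2-TZVP the two barriers move by -3.7 kcal/mol (the 1,3-dioxolan-2-yl member) and -3.5 kcal/mol (the 3,5-difluorophenyl member); the 3,5-difluorophenyl member's barrier less the 1,3-dioxolan-2-yl member's makes a gap of -1.2 kcal/mol before the change and of -1.0 kcal/mol after, a move of 0.2 kcal/mol.

With 345 pairs of 238 reactions of this class counted, by size, the median move is 3.4 kcal/mol for a barrier and 0.2 kcal/mol for a gap, and eight gaps of ten move by 0.7 kcal/mol or less; among the 196 pairs with a called gap at B3LYP-D3(BJ)/def2-SVP the order is the same at B3LYP-D3(BJ)/def2-TZVP for 179, the other way round for none and too close to call for 17; this pair is one of those counted.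

Where a further pair of the class comes in, the gap at B3LYP-D3(BJ)/def2-SVP carries over to B3LYP-D3(BJ)/def2-TZVP as it is, within 0.7 kcal/mol in eight cases of ten; against a gap's 0.2 kcal/mol, a barrier's own median move is 3.4 kcal/mol: twice as much or more; these numbers leave aside how near either level comes to the truth.

This pair's gap moves by 0.2 kcal/mol, within the 0.7 kcal/mol that eight of ten keep; the 3,5-difluorophenyl member has the lower barrier at B3LYP-D3(BJ)/def2-SVP; at B3LYP-D3(BJ)/def2-TZVP the two are too close to call.

How often such an estimate holds was counted on some computed cases of the class; for further cases it may hold less often.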